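Picture what the forecaster had to work with: the two reactants `N[O:4][CH3:2]` and `C[CH:9]=[O:6]`, the product `C[CH:9]([O:6][CH3:2])[O:4]N`, the list of bonds that change, and the name of the method. What was hidden? Every number of the calculation.

Read the structures yourself. In the reactants the methyl carbon C2 is bonded to O4, and O4 also bears the amino group. C9 is the carbonyl carbon of the aldehyde and O6 is its oxygen. In the product C9 holds both oxygens. O4-C9 forms, C2-O6 forms, and C2-O4 breaks. The reacting atoms C2, O4, C9 and O6 make a ring of four.

Where would the difficulty lie? The forecaster reasoned that the methyl transfer should be the hard part. It reasoned that a methyl group handed between two oxygens would want them on opposite sides of the carbon. A ring of four atoms, the forecaster argued, would instead hold the two oxygens at an acute angle about C2. The amino group on O4 was expected to help the attack on C9 somewhat, but the forecaster judged that this could not make up for the geometric penalty. The forecaster thought that the methyl group on C9 would make that carbon a slightly poorer target. With no solvent to support charge separation, the barrier was expected to be very high.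

And the geometry? The forecaster pictured C2 about equally distant from O4 and O6 at the transition state. O4 was expected to stand somewhat closer to C9 than that. The forecaster reasoned that bond making and bond breaking should balance, and it expected a product side of nearly equal energy. From this the forecaster concluded that the transition state should be central.

Now the calculation, geometry to begin with. The saddle point shows O4-C9 at 1.58 Å and C2-O6 at 2.11 Å and C2-O4 at 2.02 Å at the transition state. How far has each bond come? You need a convention here: bond orders are Wiberg bond orders in the IAO basis and charges are IAO charges, at B3LYP-D3(BJ)/def2-SVP on the data set's geometries. On that scale, O4-C9 has made 73% of its change in bond order at the transition state, and C2-O6 has made 43% of its change in bond order. For the breaking bond, C2-O4 has made 59% of its change in bond order. Over the set, the three forming and breaking bonds have made 58% of their change in bond order on average.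

Next you want energies, and they need a convention too: barriers are counted from the separate reactants, each as the data set optimised it on its own; unless something else is named they are given in electronic energy, in the gas phase, at B3LYP-D3/TZVP. The energies are the RGD1 data set's own, at B3LYP-D3/TZVP; the set assigned the saddle point to this reaction with a trained classifier and reports no path followed from it at a DFT level; bond orders and charges are ours, at B3LYP-D3(BJ)/def2-SVP on the data set's geometries. The calculation gives a 57.8 kcal/mol barrier in electronic energy at B3LYP-D3/TZVP in the gas phase (above the separate reactants, each as the data set optimised it on its own). Between the two sides it gives a reaction energy of -11.1 kcal/mol in electronic energy at B3LYP-D3/TZVP in the gas phase (between the molecules of the two sides, each as the data set optimised it on its own). At this level, the calculation puts the product side lower than the forecaster's guess of nearly equal energy. For the way back it gives a reverse barrier of 68.9 kcal/mol in electronic energy at B3LYP-D3/TZVP in the gas phase (above the product as the data set optimised it on its own).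

Take the guesses one at a time. On the height: the blind forecast of 50.0 kcal/mol for the barrier in electronic energy at B3LYP-D3/TZVP in the gas phase (above the separate reactants, each as the data set optimised it on its own) came out 7.8 kcal/mol too low. On the bond from O4 to the carbonyl carbon: the blind forecast of 1.90 Å for O4-C9 at the transition state came out 0.32 Å too long. On the bond from the methyl carbon to O6: the forecast of 2.02 Å for C2-O6 came out 0.09 Å too short, which counts as a hit. On where the saddle point stands between the two sides: the blind forecast that the transition state would be central holds: the transition state is central.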